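`C[C@@:1]1([CH:8]=O)[CH:3]=[CH:2][CH:5]=[C:9]1[N+](=O)[O-]>>C[C:1]1=[C:9]([N+](=O)[O-])[CH:5]=[CH:2][C@H:3]1[CH:8]=O`

`C[C@@:1]1([CH:8]=O)[CH:3]=[CH:2][CH:5]=[C:9]1Cl>>C[C:1]1=[C:9](Cl)[CH:5]=[CH:2][C@H:3]1[CH:8]=O`

The pair shown is made of two reactions of a single class: from left to right as drawn, a [1,5]-sigmatropic shift of an acyl group around a cyclopentadiene ring each time.

The single change from one reaction to the other is the group on C9: a nitro group in the nitro member, a chlorine atom in the chloro member. On the left-hand side of each reaction stands a cyclopentadiene whose ring carbon C1 carries a methyl group and a formyl group, with C8 as the formyl carbon. On the right-hand side stands an isomer of that molecule, a cyclopentadiene with the formyl group on the ring carbon C3, which also bears a hydrogen atom. The bond changes are the same in the nitro member and the chloro member. The right-hand side has the new bond C8-C3, and C8-C1 is lost. C1-C9 rises to a double bond and C2-C5 rises to a double bond, while C3-C2 drops to a single bond and C5-C9 drops to a single bond. The changed group stands on C9 on both sides, so it sits on an atom whose ring bonds change. On the left-hand side C9 lies next to C1, the atom bonded to C8. On the right-hand side C8 is bonded to C3, and C1 stands between C3 and C9.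

At neither level is a structure relaxed again: reactants and products stand as optimised at B3LYP-D3(BJ)/def2-SVP; reaction energies are ranked with their signs, the more negative being the lower, and not ranked at 1.0 kcal/mol or less apart; one definition serves both members: right-hand side less left-hand side, taken between the reactant and the product, each at its lowest located minimum; only the level changes; the reaction energies stay electronic and in the gas phase. For the reaction energy at B3LYP-D3(BJ)/def2-SVP the calculation returns -0.3 kcal/mol for the nitro member and -1.4 kcal/mol for the chloro member: a difference of 1.1 kcal/mol, and the chloro member lies lower. At ωB97M-V/def2-TZVP the reaction energy of the nitro member is -0.8 kcal/mol and that of the chloro member -1.6 kcal/mol: too close to call, the difference being 0.8 kcal/mol. On paper, the chloro member's reaction forwards and the nitro member's backwards add up to an exchange, whose energy is the chloro member's reaction energy less the nitro member's. From B3LYP-D3(BJ)/def2-SVP to ωB97M-V/def2-TZVP, -0.5 kcal/mol is the shift of the nitro member's reaction energy and -0.2 kcal/mol that of the chloro member's; the difference reads -1.1 kcal/mol at B3LYP-D3(BJ)/def2-SVP and -0.8 kcal/mol at ωB97M-V/def2-TZVP and so changes by 0.3 kcal/mol. The count for this class covers 155 pairs built from 129 reactions: a pair's difference changes by a median of 0.3 kcal/mol, against 0.6 kcal/mol for a reaction energy alone, both as sizes; in eight pairs out of ten the change is 0.7 kcal/mol or less; a lower member can be named at B3LYP-D3(BJ)/def2-SVP in 78 pairs: at ωB97M-V/def2-TZVP the same member is lower in 60, the other in none, and the call is too close in 18; this pair was itself counted. For one more pair from the class, estimate the difference at ωB97M-V/def2-TZVP by the one at B3LYP-D3(BJ)/def2-SVP; eight times out of ten the two lie within 0.7 kcal/mol; in 60 of the 78 ranked pairs the lower member stays the same; one reaction energy alone shifts by 0.6 kcal/mol in the median, at least double the 0.3 kcal/mol of a difference; the counts compare one setting with the other and give no verdict on either level. Held against that rule, this pair's difference changes by 0.3 kcal/mol, within the rule's 0.7 kcal/mol; the ranking that can be given at B3LYP-D3(BJ)/def2-SVP, with the chloro member lower, is too close to call at ωB97M-V/def2-TZVP.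

How often such an estimate holds was counted on some computed cases of the class; for further cases it may hold less often.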